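`CO[C:9](=[O:7])[CH-:1][N+:8]#[C:6]c1ccc([N+](=O)[O-])cc1`

Start with the bonds: does C6-O7 have to be made, and does C9-O7, C1-C9 or C6-N8 have to be broken? Look at the step as drawn: `CO[C:9](=[O:7])[CH-:1][N+:8]#[C:6]c1ccc([N+](=O)[O-])cc1>>CO[c:9]1[o:7][c:6](-c2ccc([N+](=O)[O-])cc2)[n:8][cH:1]1`. As drawn, from left to right, this step is a ring closure of a C-acyl nitrile ylide to an oxazole.

On the left you have an open chain. C1 carries one hydrogen and a formal negative charge, and it links the ester group at C9 to N8. N8 carries a formal positive charge and stands in a triple bond to C6. What sits at C6? A phenyl ring with a nitro group para to the point of attachment. And at C9? A methoxy group and the carbonyl oxygen O7.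

On the right you have an oxazole, with the methoxy group on C9 and the nitrophenyl group on C6. What makes up its five-membered ring? One oxygen, one nitrogen and three carbons. The ring runs C9, O7, C6, N8, C1 and back to C9. C1 and N8 carry no formal charge in this molecule.

C6-O7 is the new bond, and it closes the ring. O7 is a carbonyl oxygen on the left and the ring oxygen on the right. C6 has two neighbours on the left, N8 and a phenyl carbon, and O7 is its third on the right.

And what is broken? As drawn, no pair of bonded atoms comes apart. Write the ring with localised double bonds and you can read this off the drawing: C9-O7 drops to a single bond, C1-C9 rises to a double bond, and the triple bond C6-N8 drops to a double bond.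

Electronic energies in the gas phase are used throughout; each reaction energy is taken between the reactant and the product, each at its lowest located minimum; the geometries come from B3LYP-D3(BJ)/def2-SVP and stay the same at both levels. At B3LYP-D3(BJ)/def2-SVP this step's reaction energy is -23.9 kcal/mol; at B3LYP-D3(BJ)/def2-TZVP it is -21.0 kcal/mol; the shift is +2.9 kcal/mol. Within the class, over 54 counted steps, the shift has a median of +2.3 kcal/mol, eight of ten from +1.6 kcal/mol to +3.0 kcal/mol; this step, one of those counted, lies inside that span. For a further step of this class, the estimate of the reaction energy at B3LYP-D3(BJ)/def2-TZVP is the value at B3LYP-D3(BJ)/def2-SVP plus 2.3 kcal/mol, usually to within 0.7 kcal/mol (how far that span reaches from its median); such a margin covers the move from one level to the other and says nothing of the error left at the second. For this step the rule yields -23.9 kcal/mol plus 2.3 kcal/mol, that is -21.6 kcal/mol; the calculation at B3LYP-D3(BJ)/def2-TZVP has -21.0 kcal/mol; the difference, 0.6 kcal/mol, is inside the margin; if the 2.3 kcal/mol is left out, the gap comes to 2.9 kcal/mol.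

How often such an estimate holds was counted on some computed cases of the class; for further cases it may hold less often.

On the same geometries the more reliable ωB97M-V/def2-TZVP gives this step a reaction energy of -31.6 kcal/mol.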